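Which groups sit on the reacting atoms, and which next to them? The step as drawn is `C[C:9]1=[CH:8][C@H:7](C)[C:4](=[O:2])[CH2:3]1>>C[C:9](/[CH:8]=[CH:7]\C)=[CH2:3].[C-:4]#[O+:2]`.

As drawn, from left to right, this step is a cheletropic loss of carbon monoxide from a cyclic ketone to a diene.

The reactant is a five-membered ring ketone with one ring double bond, C8-C9. The carbonyl carbon C4 bears O2 and has two ring neighbours. One is C3, a methylene; the other is C7, which carries a methyl group and a hydrogen and is the stereocentre. Beyond C3 stands C9 with the second methyl group, and beyond C7 stands C8 with a hydrogen.

Which bonds are lost? C7-C4 breaks and C3-C4 breaks, and C4 departs with O2 as carbon monoxide. The C4-O2 bond, double in the ketone, is drawn triple in that molecule.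

What remains of the ring? An open-chain diene. C7-C8 rises to a double bond, drawn cis, C9-C3 rises to a double bond, and C8-C9 drops to a single bond. C3 is now a methylene end, and C7 is no longer a stereocentre.

Both barriers count from the reactant at its lowest located minimum, at B3LYP-D3(BJ)/def2-SVP, with geometries and harmonic frequencies of that level, as an ideal gas at 298.15 K and 1 atm; in this class one molecule passes through the saddle point. The Gibbs free energy of activation is the electronic barrier plus the changes in zero-point energy and thermal enthalpy, plus the entropy term, which is minus the temperature times the change in entropy. This step has an electronic barrier of 57.5 kcal/mol; in free energy it stands at 54.3 kcal/mol: a correction of -3.2 kcal/mol. -1.1 kcal/mol is the entropy term by itself: translation and nearly all rotation of the single molecule carry through to the saddle point unchanged. Among 386 steps of this class the correction runs from -3.6 kcal/mol to -2.4 kcal/mol in four cases of five, with -3.0 kcal/mol as its median; the step told here lies inside that range. For a further step of the class: its electronic barrier less 3.0 kcal/mol, margin 0.6 kcal/mol: enough in at least four of five counted steps. 57.5 kcal/mol less 3.0 kcal/mol leaves 54.5 kcal/mol; computed: 54.3 kcal/mol; the gap, 0.2 kcal/mol, lies inside the margin.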